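Exam question: for the step `C/[N:1]=[N+:4](\C)[N-:5]C(=O)C(F)(F)F.C[C:6](CC#N)=[CH2:2]>>C[N:1]1[N:4](C)[N:5](C(=O)C(F)(F)F)[CH2:2][C@:6]1(C)CC#N`, state where the transition state lies on the path, how high the barrier is and how far the two forming bonds have come there.

The answer starts from the groups on the reacting atoms. In `C/[N:1]=[N+:4](\C)[N-:5]C(=O)C(F)(F)F` the three nitrogens N1, N4 and N5 stand in a chain, with N1-N4 drawn as a double bond and N4-N5 as a single bond. N1 carries a methyl group. N4 carries the second methyl group and the formal positive charge. N5 carries the formal negative charge and a trifluoroacetyl group. In `C[C:6](CC#N)=[CH2:2]` the double bond is C6-C2. C2 is a methylene end with no further group on it. C6 carries a methyl group and a methylene that bears the cyano group.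

In the product `C[N:1]1[N:4](C)[N:5](C(=O)C(F)(F)F)[CH2:2][C@:6]1(C)CC#N` N1 is bonded to C6 and N5 is bonded to C2, so N1, N4, N5, C2 and C6 make up a five-membered ring. All the groups named above stay on their atoms in that ring. Two bonds form, N1-C6 and N5-C2. N1-N4 drops to a single bond, and C6-C2 drops to a single bond. N4-N5 is drawn single on both sides.

The step drawn here, read from left to right, is a 1,3-dipolar cycloaddition of an azimine to an alkene. The path runs in one stage. The level is B3LYP-D3(BJ)/def2-SVP in the gas phase and the energies are given in electronic energy, unless something else is named; a barrier is counted from the complex of the two partners. The bond orders are of Wiberg's kind, in the IAO basis and the charges are IAO charges.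

The pairs to watch along the path are N1 with C6 and N5 with C2. 27% into the stretch of the path in which the bonds change, the electronic energy at B3LYP-D3(BJ)/def2-SVP in the gas phase stands at 12.1 kcal/mol above the complex of the two partners; N1-C6 is 2.44 Å long (bond order 0.15), N5-C2 is 2.32 Å long (0.16).

Where does the transition state lie? The transition state lies at 51% of the stretch of the path in which the bonds change.

How high is the barrier? The calculation gives a barrier in electronic energy above the complex of the two partners at B3LYP-D3(BJ)/def2-SVP in the gas phase that comes to 16.2 kcal/mol. Beside it stands a barrier in electronic energy above the complex of the two partners at ωB97M-V/def2-TZVP//B3LYP-D3(BJ)/def2-SVP in the gas phase that comes to 21.0 kcal/mol.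

How far have the two forming bonds come at the transition state? The two forming bonds have made 40% of their change in bond order at the transition state, on average: by that measure (under 40% early, over 60% late) it is central; where it lies on the way, in per cent of the stretch, is another measure. The transition state is exo, with the methyl group on C6 as the reference group on the alkene, and the reacting atoms N1, N4, N5, C2 and C6 form a ring of five atoms there.

Then come the same pairs again, N1 with C6 and N5 with C2. 98% into the stretch of the path in which the bonds change, the electronic energy at B3LYP-D3(BJ)/def2-SVP in the gas phase stands at 13.3 kcal/mol below the complex of the two partners; N1-C6 is 1.63 Å long (bond order 0.89), N5-C2 is 1.52 Å long (0.93). The point at 98% of that stretch is not the path's end: its energy stands 13.0 kcal/mol above the minimum at the product end of the path. For the whole step the calculation finds a reaction energy in electronic energy between the minima at the two ends of the path at B3LYP-D3(BJ)/def2-SVP in the gas phase that comes to -26.3 kcal/mol.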